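`NC(=O)[CH2:3]/[CH:7]=[CH:5]\[CH:1]=[CH:8]/[CH:6]=[CH2:10]>>NC(=O)/[CH:3]=[CH:7]/[CH:5]=[CH:1]\[CH:8]=[CH:6]/[CH3:10]`

`COC[CH2:3]/[CH:7]=[CH:5]\[CH:1]=[CH:8]/[CH:6]=[CH2:10]>>COC/[CH:3]=[CH:7]/[CH:5]=[CH:1]\[CH:8]=[CH:6]/[CH3:10]`

Taken from left to right as drawn, the one reaction is a [1,7]-sigmatropic hydrogen shift and so is the other.

The single change between the two structures is the group on C3: a carbamoyl group in the carbamoyl member, a methoxymethyl group in the methoxymethyl member. On the left-hand side of each member stands an open-chain triene of seven chain carbons, running C3, C7, C5, C1, C8, C6, C10, in which C3 is a saturated carbon bearing H3 and C10 is a methylene end. On the right-hand side stands an isomeric triene on the same chain, in which C3 is a doubly bonded carbon with one hydrogen and C10 is a methyl carbon bearing the former H3. The right-hand side has a C10-H3 bond that the left-hand side lacks, and the C3-H3 bond is gone. C3-C7, C5-C1 and C8-C6 each rise to a double bond; C7-C5, C1-C8 and C6-C10 each drop to a single bond. On both sides the carbamoyl group is bonded to C3 through its carbonyl carbon and the methoxymethyl group through its methylene carbon. Each group thus sits directly on an atom whose bonds change, at the chain end opposite C10.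

Either member's reaction energy is a difference between the reactant and the product, each at its lowest located minimum: right-hand side less left-hand side; the structures of reactants and products were optimised once, at B3LYP-D3(BJ)/def2-SVP, and both levels use them; a difference of 1.0 kcal/mol or less is too close to call; above that, the lower reaction energy is the more negative or less positive one; what is compared throughout is the electronic reaction energy in the gas phase.

At B3LYP-D3(BJ)/def2-SVP, -5.1 kcal/mol is computed as the reaction energy of the carbamoyl member, -3.8 kcal/mol as that of the methoxymethyl member; the difference comes to 1.3 kcal/mol, and the lower value belongs to the carbamoyl member.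

For the reaction energy at ωB97M-V/def2-TZVP the calculation returns -3.2 kcal/mol for the carbamoyl member and -3.0 kcal/mol for the methoxymethyl member: a difference of 0.2 kcal/mol, too close to call.

Run the methoxymethyl member's reaction forwards and the carbamoyl member's backwards, on paper: the energy of that exchange is the methoxymethyl member's reaction energy less the carbamoyl member's.

Between B3LYP-D3(BJ)/def2-SVP and ωB97M-V/def2-TZVP the shifts in reaction energy are +1.9 kcal/mol for the carbamoyl member, +0.8 kcal/mol for the methoxymethyl member; the difference reads +1.3 kcal/mol at B3LYP-D3(BJ)/def2-SVP and +0.2 kcal/mol at ωB97M-V/def2-TZVP and so changes by 1.1 kcal/mol.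

In this class, where 164 pairs of 66 reactions are counted, the median shift of a reaction energy is 0.7 kcal/mol in size, the median change of a difference 1.2 kcal/mol; eight in ten differences change by 2.3 kcal/mol or less; 96 pairs can be ranked at B3LYP-D3(BJ)/def2-SVP, and at ωB97M-V/def2-TZVP the ranking is unchanged in 80, reversed in none and lost, as too close, in 16; this pair was itself counted.

Looking ahead to the next pair of this class, the difference at B3LYP-D3(BJ)/def2-SVP is kept as the estimate at ωB97M-V/def2-TZVP, with 2.3 kcal/mol either way covering eight cases out of ten; in 80 of the 96 ranked pairs the lower member stays the same; single reaction energies are shifted no more than differences in this class: 0.7 kcal/mol against 1.2 kcal/mol in the median; the accuracy of either level is not what these counts test.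

This pair: a change of 1.1 kcal/mol in the difference, within the 2.3 kcal/mol that covers eight pairs in ten; and a ranking is possible at B3LYP-D3(BJ)/def2-SVP (the carbamoyl member lower) but not at ωB97M-V/def2-TZVP.

How often such an estimate holds was counted on some computed cases of the class; for further cases it may hold less often.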